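What could the forecaster see? Only the drawn molecules, the list of bonds that change, and the question. It saw no energy, no length, no bond order. I want to walk the same road before I look at anything computed.

I start with the structures. Partner A is `[CH:6]#[N+:3][O-:2]`, which bears O2, N3 and C6, and partner B is `C=CCOC(=O)[CH:7]=[CH2:5]`, which bears C5 and C7. The whole step reads `[CH:6]#[N+:3][O-:2].C=CCOC(=O)[CH:7]=[CH2:5]>>C=CCOC(=O)[C@H:7]1[CH:6]=[N:3][O:2][CH2:5]1`. In partner A the three labelled atoms stand in a row, C6 joined to N3 and N3 joined to O2, with a formal plus on N3 and a formal minus on O2. In partner B the carbon C7 carries the ester group, and C5 is the methylene end of that double bond. The allyl group on the other side of the ester keeps its own double bond from start to finish. The product is `C=CCOC(=O)[C@H:7]1[CH:6]=[N:3][O:2][CH2:5]1`, a ring of five atoms as drawn. Two bonds form: C6-C7 closes, and O2-C5 closes. The triple bond C6-N3 drops to a double bond. The double bond C7-C5 drops to a single bond.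

Now the forecast, kept short. The forecaster reasoned that the ester group, conjugated with the alkene, lowers the empty orbital of the alkene partner. It thought that the main interaction would therefore run from the occupied orbital of the three-atom partner to that empty orbital. On that ground it expected a fairly easy addition. It also expected a cost in free energy for bringing two molecules together, and its guess for the barrier should be read as the balance of these two thoughts. On the lengths, the forecaster mistakenly argued that the largest orbital coefficients would meet at the carbon-carbon contact; for the interaction it had in mind, they lie on O2 and C5. From that premise it expected the carbon-carbon contact to be the tighter one and the oxygen-carbon contact to be clearly more stretched. On the look of the saddle point, the forecaster reasoned that the step should release much free energy and that the two partners would approach from long range. It therefore expected a transition state that comes early on the path.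

I commit to that as the stake. Now I go through the computed saddle point, one item at a time.

Geometry comes before anything else. The reacting atoms form a ring of five atoms, with the ester carbonyl group s-trans to the reacting double bond beside it, and the path has a single stage. The optimised structure has C6-C7 at 2.20 Å at the transition state. On that carbon-carbon distance, the forecast of 2.20 Å for C6-C7 came out exactly right, which counts as a hit. The other new contact is my next stop, and there I find O2-C5 at 2.26 Å. The forecast of 2.55 Å for O2-C5 came out 0.29 Å too long.

How far have the bonds come? I need a convention here: charges are IAO charges and bond orders are Wiberg bond orders in the IAO basis, at B3LYP-D3(BJ)/def2-SVP. With that fixed, C6-C7 has covered 30% of the way to its product bond order at the transition state, and O2-C5 has covered 28% of the way to its product bond order. I also note that on average the two forming bonds stand at 29% of their change in bond order. As to where the saddle point stands on the path, the blind forecast that the transition state would be early holds: the transition state is early.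

Next, what does it cost to reach this point? The convention for energies: barriers are counted from the separated molecules; unless something else is named they are given in free energy (low modes after Grimme, 1 M), in the gas phase, at ωB97M-V/def2-TZVP//B3LYP-D3(BJ)/def2-SVP. I split the electronic part into its terms. Bending the three-atom partner takes 19.5 kcal/mol of electronic energy to distort partner A into its transition-state shape at B3LYP-D3(BJ)/def2-SVP in the gas phase. The alkene partner needs 4.4 kcal/mol of electronic energy to distort partner B into its transition-state shape at B3LYP-D3(BJ)/def2-SVP in the gas phase. Against these stands an electronic interaction energy of -16.2 kcal/mol between the two distorted partners at the transition state at B3LYP-D3(BJ)/def2-SVP in the gas phase. The orbital question has its own entry: the gap from the HOMO of partner A to the LUMO of partner B at B3LYP-D3(BJ)/def2-SVP, 6.0 eV, is smaller than the gap from the HOMO of partner B to the LUMO of partner A at B3LYP-D3(BJ)/def2-SVP, 7.6 eV.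

What lies at the end of the path? The calculation finds a reaction energy in free energy (low modes after Grimme, 1 M) between the separate, relaxed molecules of the two sides at ωB97M-V/def2-TZVP//B3LYP-D3(BJ)/def2-SVP in the gas phase that comes to -30.9 kcal/mol.

One item is left, the height of the climb. The saddle point comes with a 24.2 kcal/mol barrier in free energy (low modes after Grimme, 1 M) above the separated molecules at ωB97M-V/def2-TZVP//B3LYP-D3(BJ)/def2-SVP in the gas phase. Set against this number, the blind forecast of 19.5 kcal/mol for the barrier in free energy (low modes after Grimme, 1 M) above the separated molecules at ωB97M-V/def2-TZVP//B3LYP-D3(BJ)/def2-SVP in the gas phase came out 4.7 kcal/mol too low.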